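`Br[c:6]1o[cH:1][cH:5][cH:3]1.C1CC1[CH:4]=[O:8]`

Bromine sits on C6 of the furan ring, and it is the one substituent that ring carries. C6 is bonded to the ring oxygen and to C3. The other carbon beside the ring oxygen, C1, carries a hydrogen, and C3 and C5, which complete the ring between C6 and C1, carry one hydrogen each. The furan is `Brc1ccco1`, labelled `Br[c:6]1o[cH:1][cH:5][cH:3]1`. Its partner is cyclopropanecarbaldehyde, `O=CC1CC1`, labelled `C1CC1[CH:4]=[O:8]`. The carbonyl carbon C4 holds a hydrogen, a cyclopropyl group and the doubly bonded oxygen O8, so the cyclopropyl ring stands directly on a reacting atom, just as the bromine does.

The whole change is drawn as `Br[c:6]1o[cH:1][cH:5][cH:3]1.C1CC1[CH:4]=[O:8]>>Br[C@:6]12O[C@H:1]([CH:5]=[CH:3]1)[O:8][C@@H:4]2C1CC1`. The aldehyde adds across the two ends of the furan. The new bond C6-C4 forms between the bromine-bearing carbon and the carbonyl carbon, and the new bond C1-O8 forms between the hydrogen-bearing furan carbon and the carbonyl oxygen. Within the furan, C6-C3 drops to a single bond, C5-C1 drops to a single bond, and C3-C5 rises to a double bond. In the aldehyde, C4-O8 drops to a single bond.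

The product is `Br[C@:6]12[CH:3]=[CH:5][C@H:1]([O:8][C@@H:4]1C1CC1)O2`, a bridged bicycle. A six-membered ring runs through C6, C3, C5, C1, O8 and C4, and the old furan oxygen spans it as a bridge between C6 and C1. Bromine stays on C6, a bridgehead that is now bonded to that oxygen, C3 and C4. C1 is the other bridgehead: it keeps its hydrogen and holds two oxygens, the furan oxygen and O8, which makes it an acetal carbon. The cyclopropyl group stays on C4, drawn intact, so bromine and cyclopropyl end up on neighbouring carbons. The one remaining double bond lies in the two-carbon bridge, between C3 and C5.

As drawn, this reaction is a hetero-Diels-Alder reaction of a diene with a heterodienophile; a card of that class is counted over 33 such reactions that we have computed ourselves, each with a path that joins its two ends; all of them are computed here along the path that takes the endo approach, and pair a furan with an aliphatic aldehyde. The level is ωB97M-V/def2-TZVP//B3LYP-D3(BJ)/def2-SVP in the gas phase, the energies are electronic, and a barrier counts from the separated molecules. The card's barriers have a median of 26.1 kcal/mol; eight of ten lie between 14.3 kcal/mol and 28.6 kcal/mol. With each member left out in turn, the median of the others misses its barrier by 4.6 kcal/mol on the mean and comes within two kcal/mol for 42% of them. For this reaction the estimate, the median of the other members, is 26.1 kcal/mol. The calculation gives a barrier of 26.7 kcal/mol. Among the card's barriers this one lies inside the span that holds eight of ten. The estimate came out 0.6 kcal/mol too low, a miss smaller than the card's mean error of 4.6 kcal/mol. At the saddle point, C6-C4 measures 1.83 Å to 1.95 Å in eight of ten of the card's reactions, 1.87 Å by the card's estimate and 1.93 Å in the calculation; C1-O8 measures 1.90 Å to 2.07 Å in eight of ten of the card's reactions, 1.98 Å by the card's estimate and 1.95 Å in the calculation. By how far its bonds have changed, this is a central transition state.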